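`C/[N:8]=[N+:2](\C)[N-:4]C.COC(=O)[CH:5]=[CH2:3]`

Notes to self on this step. Groups at the reacting atoms, read off the drawing: each nitrogen of the three-nitrogen chain carries a methyl group, with N8 at one end, N2 in the middle and N4 at the other end. On the alkene, C3 is a methylene end with two hydrogens, and C5 carries one hydrogen and the methyl ester group. Drawn out, the step is `C/[N:8]=[N+:2](\C)[N-:4]C.COC(=O)[CH:5]=[CH2:3]>>COC(=O)[C@@H:5]1[N:4](C)[N:2](C)[N:8](C)[CH2:3]1`. The step drawn here, read from left to right, is a 1,3-dipolar cycloaddition of an azimine to an alkene.

On the left stand two separate molecules. One is the open azimine chain, with N8 double-bonded to N2, a formal positive charge on N2 and a formal negative charge on N4. The other is methyl acrylate, with its double bond between C3 and C5. On the right stands one molecule, a five-membered ring of three nitrogens and two carbons, with no formal charges and no double bond in the ring. Two bonds form: N8-C3 at the methylene end and N4-C5 at the ester-bearing carbon. N8-N2 drops to a single bond, and C3-C5 drops to a single bond. No bond breaks as drawn. C5 is now a stereocentre, drawn as one configuration, with its hydrogen, the ester group, N4 and C3 around it.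

Each reaction energy is taken between the separate, relaxed molecules of the two sides; both levels are run on one set of geometries, from B3LYP-D3(BJ)/def2-SVP; electronic energies in the gas phase are used throughout. The reaction energy of this step is -23.2 kcal/mol at B3LYP/def2-SVP, -31.5 kcal/mol at B3LYP-D3(BJ)/def2-SVP, a shift of -8.3 kcal/mol. Over 232 counted steps of this class, the shift has its median at -9.4 kcal/mol; -10.9 kcal/mol to -7.8 kcal/mol holds eight of ten; this step is among those counted and lies inside that span. As to a further step of the class, its reaction energy at B3LYP/def2-SVP less 9.4 kcal/mol stands for the one at B3LYP-D3(BJ)/def2-SVP, give or take 1.6 kcal/mol (how far that span reaches from its median); that margin is on the change of level alone. This step by the rule: -23.2 kcal/mol less 9.4 kcal/mol comes to -32.6 kcal/mol; at B3LYP-D3(BJ)/def2-SVP the calculation gives -31.5 kcal/mol, a gap of 1.1 kcal/mol, inside the margin.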